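Which bonds have to be made and broken between the labelled atoms of the step `[H]/N=[C:5](/CC)[CH:9](C)[C-:6]=[NH2+:7]>>[H]/N=[C:5](CC)\[C:6]([NH2:7])=[CH:9]/C`, and what does each reacting atom bear at either end of it?

The class of this step gathers steps that start from one molecule, drawn from a public data set and recomputed at one level, in each of which, as here, a carbon-carbon bond forms, a carbon-carbon bond breaks, a carbon-carbon single bond becomes a double bond and a carbon-nitrogen double bond becomes a single bond. Of a structure only the changing bonds, and which of them have an atom in common, decide on membership; 9 non-hydrogen atoms is the largest member's size.

C5-C6 has to form and C5-C9 has to break; in the same step C6-N7 drops to a single bond and C6-C9 rises to a double bond. The reactant is one open chain with two formal charges of opposite sign on neighbouring atoms, the minus on C6 and the plus on N7, and the molecule as a whole is neutral. C6 is bonded to C9 and N7 alone and carries no hydrogen. N7 carries two hydrogens. C9 carries one hydrogen and a methyl group and is bonded to both C5 and C6. C5 carries an ethyl group and a double bond to an unlabelled nitrogen with one hydrogen on it. At the saddle point C5, C6 and C9 form a three-membered ring, and N7 lies outside it. In the product, `[H]/N=[C:5](CC)\[C:6]([NH2:7])=[CH:9]/C`, C5 is bonded to C6, which now bears an amino group at N7 and a double bond to C9; C9 now bears one hydrogen and the methyl group, and the formal charges are gone.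

B3LYP-D3(BJ)/def2-SVP for energies, geometries and harmonic frequencies alike, an ideal gas at 298.15 K and 1 atm; in this class one molecule passes through the saddle point, and barriers count from the minimum at the reactant end of the path. Three terms lead from the electronic barrier to the free energy of activation: zero-point energy, thermal enthalpy, and minus the temperature times the entropy, each as a change. In free energy the barrier of this step reads 26.9 kcal/mol, in electronic energy 28.1 kcal/mol: they differ by the correction, -1.2 kcal/mol. In the 114 steps counted for this class the median correction is -1.3 kcal/mol, four in five from -2.2 kcal/mol to -0.5 kcal/mol; this step's correction lies inside that range. With only the electronic barrier of a further step in hand: take off 1.3 kcal/mol, keep 0.9 kcal/mol as margin; at least four of five counted steps lay inside. On this step the rule predicts 26.8 kcal/mol, the calculation finds 26.9 kcal/mol, 0.1 kcal/mol away, inside the margin.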